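Nothing is taken on trust here; each claim waits for its number.

At the reactant end of the path two molecules stand apart. One is `C=CC[N+:4](=[CH2:6])[O-:2]`: N4 carries a formal positive charge, an allyl group, a double bond to the methylene carbon C6 and a single bond to O2, which carries the formal negative charge. The other is `C/[CH:1]=[CH:8]/CO`, an alkene in which C1 bears a methyl group and C8 bears a hydroxymethyl group. The product is `C=CC[N:4]1[CH2:6][C@@H:8](CO)[C@H:1](C)[O:2]1`, a ring of five atoms as drawn: O2, N4, C6, C8 and C1.

What must change can be read from these drawings. C6-C8 forms and O2-C1 forms. C6-N4 drops to a single bond, and C8-C1 drops to a single bond. The formal charges on N4 and O2 are gone in the product. The reacting atoms form a ring of five atoms at the transition state, and its shape is endo.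

The drawings leave several things open. How high is the climb? Where on the path does the transition state lie? How long are the two new bonds there, and how much bond order do they hold? Do the bond changes come in one stage or in several?

Two conventions have to be fixed, or the numbers mean nothing. For the energies, barriers are counted from the complex of the two partners; unless something else is named they are given in electronic energy, in the gas phase, at B3LYP-D3(BJ)/def2-SVP. For the bonds, by bond order is meant the Wiberg bond order in the IAO basis, by charge the IAO charge.

The place to look is the top of the climb, at the two contacts between the partners. In the calculation, at 48% of the stretch of the path in which the bonds change the electronic energy at B3LYP-D3(BJ)/def2-SVP in the gas phase is 21.3 kcal/mol above the complex of the two partners, with C6-C8 at 2.16 Å (bond order 0.40), O2-C1 at 2.14 Å (0.33). Is this point the transition state itself? The computed path says that the transition state comes at 48% of the stretch of the path in which the bonds change.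

A position on the path is one thing; how the bonds themselves stand is another question. On that count, judged by how far the bond changes have come, the transition state is early.

Then the height. The path's own level yields a barrier in electronic energy above the complex of the two partners at B3LYP-D3(BJ)/def2-SVP in the gas phase that comes to 21.3 kcal/mol. A sceptic asks what a second method makes of the same geometry, and the answer is a barrier in electronic energy above the complex of the two partners at ωB97M-V/def2-TZVP//B3LYP-D3(BJ)/def2-SVP in the gas phase that comes to 22.9 kcal/mol.

Next, the course of each new bond taken singly. Where does each one pass the middle of its own change? For the carbon-carbon bond, C6-C8 reaches half of its change at 53% of the stretch of the path in which the bonds change. For the carbon-oxygen bond, O2-C1 reaches half of its change at 59% of that stretch.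

Does the path hold a pause, with one set of changes finished and another still to come? As computed, along the path the bonds change in one stage.

What remains is the product side. The same two contacts are the things to watch there, along with the energy relative to the starting complex. Beyond the top, at 75% of the stretch of the path in which the bonds change the electronic energy at B3LYP-D3(BJ)/def2-SVP in the gas phase is 9.5 kcal/mol above the complex of the two partners, with C6-C8 at 1.81 Å (bond order 0.79), O2-C1 at 1.88 Å (0.65).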